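`N#C[C:1]#[N+:7][O-:9].O=C1CCC[CH:3]=[C:8]1Cl>>N#C[C:1]1=[N:7][O:9][C@H:3]2CCCC(=O)[C@@:8]12Cl`

`N#C[C:1]#[N+:7][O-:9].C[C:8]1=[CH:3]CCCC1=O>>C[C@:8]12C(=O)CCC[C@H:3]1[O:9][N:7]=[C:1]2C#N`

One class holds both reactions shown: taken from left to right as drawn, either one is a 1,3-dipolar cycloaddition of a nitrile oxide to an alkene.

The chloro member and the methyl member start from one and the same nitrile oxide, with a cyano group on C1, C1 joined to N7 and N7 joined to O9. Its partner on the left-hand side is in both cases a six-membered ring ketone with a double bond between C3 and C8, and C8 is the ring carbon next to the ketone carbon. On the right-hand side of each reaction stands a single molecule with two rings: a new five-membered ring of C1, N7, O9, C3 and C8, fused along C8-C3 to the six-membered ring. Two bonds form, C1-C8 and O9-C3. C8-C3 drops to a single bond. C1-N7, triple on the left-hand side, is double on the right-hand side, and the formal charges on N7 and O9 are gone. The one change of group is on C8: the chloro member has a chlorine atom there, the methyl member a methyl group. C8 is an atom whose bonds change, so the group stands directly on such an atom on both sides: on a double-bonded ring carbon on the left-hand side, and on the right-hand side on a ring-fusion carbon that also bears C1, C3 and the ketone carbon.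

A difference of 1.0 kcal/mol or less is too close to call; above that, the lower reaction energy is the more negative or less positive one; the structures of reactants and products were optimised once, in the gas phase, and both media use them; the level B3LYP-D3(BJ)/def2-SVP and electronic energy are common to the four reaction energies; either member's reaction energy is a difference between the separate, relaxed molecules of the two sides: right-hand side less left-hand side.

In the gas phase, -35.4 kcal/mol is computed as the reaction energy of the chloro member, -36.7 kcal/mol as that of the methyl member; the two differ by 1.3 kcal/mol, with the methyl member the lower.

The chloro member's reaction energy in a conductor-like polarizable continuum model of toluene amounts to -35.4 kcal/mol, the methyl member's to -37.3 kcal/mol; the two differ by 1.9 kcal/mol, with the methyl member the lower.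

The difference, the methyl member's reaction energy less the chloro member's, is what a formal exchange would cost or give: the methyl member's reaction forwards together with the chloro member's backwards.

From the gas phase to the conductor-like model of toluene, 0.0 kcal/mol is the shift of the chloro member's reaction energy and -0.6 kcal/mol that of the methyl member's; the difference between the two changes by 0.6 kcal/mol, from -1.3 kcal/mol to -1.9 kcal/mol.

The count for this class covers 865 pairs built from 961 reactions: the median sizes are 0.4 kcal/mol for the shift of a reaction energy and 0.3 kcal/mol for the change of a difference; in eight pairs out of ten the change stays at 0.7 kcal/mol or less; for the 624 pairs that can be ranked in the gas phase, the ranking in the conductor-like model of toluene is the same in 589, reversed in none and too close to call in 35; this pair was itself counted.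

If the pair is a new one of this class, carry the difference in the gas phase over unchanged; eight times out of ten the difference in the conductor-like model of toluene lies within 0.7 kcal/mol of that; the lower member stays the lower in 589 of 624 pairs that can be ranked; for a single reaction energy the median shift is 0.4 kcal/mol, above the difference's 0.3 kcal/mol yet under two times that; agreement between the two settings is counted; the accuracy of the continuum model is a separate matter.

Carried over unchanged, this pair's difference would be off by 0.6 kcal/mol, within the 0.7 kcal/mol allowed; and the methyl member keeps the lower reaction energy from the gas phase to the conductor-like model of toluene.

How often such an estimate holds was counted on some computed cases of the class; for further cases it may hold less often.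

With the geometries unchanged, a better level, ωB97M-V/def2-TZVP, gives gas-phase reaction energies of -45.3 kcal/mol for the chloro member and -47.6 kcal/mol for the methyl member.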